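I need the bonds that change in `C[C:5]1=[CH:9][C@H:4](c2ncco2)[O:6]1>>C[C:5](/[CH:9]=[CH:4]\c1ncco1)=[O:6]`. O6-C4 breaks. O6-C5 rises to a double bond. C9-C4 rises to a double bond. C5-C9 drops to a single bond. That is my list of four, and it holds no bond made from nothing.

Now I read the structures. On the left I see a four-membered ring with one oxygen and three carbons. C5 carries the methyl group. C4 carries the oxazole ring and one hydrogen. On the right the four-membered ring is gone. C5 is now a ketone carbon, and an open chain runs from it to the oxazole ring.

The step drawn here, read from left to right, is a four-electron ring opening of a 2H-oxete.

Next I pin down where the structures come from. The saddle point and the minima on both sides were optimised at B3LYP-D3(BJ)/def2-SVP. Every other level is a single point on those geometries. I have three questions. How high is the barrier at each level? What reaction energy does each level give? How far does each level stand from the level of the geometry?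

What follows is electronic energy at B3LYP-D3(BJ)/def2-SVP in the gas phase wherever nothing else is named, with each barrier counted from the reactant at its lowest located minimum. I start where the geometries were made, and the calculation gives a barrier of 25.6 kcal/mol in electronic energy above the reactant at its lowest located minimum at B3LYP-D3(BJ)/def2-SVP in the gas phase. The next single point gives a barrier of 24.1 kcal/mol in electronic energy above the reactant at its lowest located minimum at B3LYP-D3(BJ)/def2-TZVP//B3LYP-D3(BJ)/def2-SVP in the gas phase. Now I change family, and the first of two single points comes out at a barrier of 33.5 kcal/mol in electronic energy above the reactant at its lowest located minimum at M06-2X/6-311+G(d,p)//B3LYP-D3(BJ)/def2-SVP in the gas phase. Its partner in that family has a barrier of 33.9 kcal/mol in electronic energy above the reactant at its lowest located minimum at M06-2X/def2-TZVP//B3LYP-D3(BJ)/def2-SVP in the gas phase. One level remains, and there I find a barrier of 31.0 kcal/mol in electronic energy above the reactant at its lowest located minimum at ωB97X-D/def2-TZVP//B3LYP-D3(BJ)/def2-SVP in the gas phase.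

Now I turn to the two ends of the step. I keep the same order of levels. The level of the geometry gives a reaction energy of -28.4 kcal/mol in electronic energy between the separate, relaxed molecules of the two sides at B3LYP-D3(BJ)/def2-SVP in the gas phase. Then I have a reaction energy of -28.7 kcal/mol in electronic energy between the separate, relaxed molecules of the two sides at B3LYP-D3(BJ)/def2-TZVP//B3LYP-D3(BJ)/def2-SVP in the gas phase. The next family opens with a reaction energy of -23.3 kcal/mol in electronic energy between the separate, relaxed molecules of the two sides at M06-2X/6-311+G(d,p)//B3LYP-D3(BJ)/def2-SVP in the gas phase. Its second single point gives a reaction energy of -22.5 kcal/mol in electronic energy between the separate, relaxed molecules of the two sides at M06-2X/def2-TZVP//B3LYP-D3(BJ)/def2-SVP in the gas phase. The remaining level comes to a reaction energy of -23.4 kcal/mol in electronic energy between the separate, relaxed molecules of the two sides at ωB97X-D/def2-TZVP//B3LYP-D3(BJ)/def2-SVP in the gas phase.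

That leaves my third question, and I go back to the barrier. I set each level against the level of the geometry, one at a time.

First, going from B3LYP-D3(BJ)/def2-SVP to B3LYP-D3(BJ)/def2-TZVP//B3LYP-D3(BJ)/def2-SVP, in electronic energy in the gas phase, lowers the barrier, counted from the reactant at its lowest located minimum, by 1.5 kcal/mol. Next, going from B3LYP-D3(BJ)/def2-SVP to M06-2X/6-311+G(d,p)//B3LYP-D3(BJ)/def2-SVP, in electronic energy in the gas phase, raises the barrier, counted from the reactant at its lowest located minimum, by 7.9 kcal/mol. Then, going from B3LYP-D3(BJ)/def2-SVP to M06-2X/def2-TZVP//B3LYP-D3(BJ)/def2-SVP, in electronic energy in the gas phase, raises the barrier, counted from the reactant at its lowest located minimum, by 8.3 kcal/mol. Finally, going from B3LYP-D3(BJ)/def2-SVP to ωB97X-D/def2-TZVP//B3LYP-D3(BJ)/def2-SVP, in electronic energy in the gas phase, raises the barrier, counted from the reactant at its lowest located minimum, by 5.4 kcal/mol.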